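For the step `C[N:3]1CC(O)[CH2:6]1>>C[NH+:3]1C[C@H](O)[CH-:6]1`, how far apart do two calculations of its barrier lie, where does that gap stand among steps of its class, and what allowance does it give for a next step?

As drawn, N3 carries a methyl group and C6 is a ring methylene carbon bonded to N3, with the hydroxyl-bearing ring carbon as its other carbon neighbour. In this step, as in every member of its class, a hydrogen-nitrogen bond forms and a carbon-hydrogen bond breaks; the members are steps that start from one molecule, all from two public data sets and recomputed here. Membership goes by the changing bonds and by which of them share an atom, not by what else the molecule bears; the largest member has 9 non-hydrogen atoms.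

The reactant is an azetidine, a saturated four-membered ring of one nitrogen and three carbons, with no formal charge anywhere. N3 is a tertiary amine nitrogen: its three bonds all go to carbon, and it holds no hydrogen. C6 holds two hydrogens, and H6 is one of them. Two bonds change: C6-H6 breaks and N3-H6 forms. H6 starts and ends on atoms that are direct neighbours in the ring, with no second molecule involved. What is new in the product is a pair of formal charges: N3 now bears the former H6 as its fourth substituent and carries a positive charge, while C6, left with one hydrogen, carries a negative charge.

Gas phase, electronic energies, barriers from the minimum at the reactant end of the path; the geometries come from B3LYP-D3(BJ)/def2-SVP. From M06-2X/def2-TZVP to ωB97M-V/def2-TZVP this step's barrier goes from 74.0 kcal/mol to 73.1 kcal/mol: by -0.9 kcal/mol. In its class, 223 steps computed alike, the same change comes to -1.2 kcal/mol in the median and to between -2.5 kcal/mol and 0.0 kcal/mol in eight of ten: this step lies inside that span. A median move of -1.2 kcal/mol is less than the scatter around it: the allowance counts for more than the median; for a next step computed alike expect the barrier at ωB97M-V/def2-TZVP within 1.3 kcal/mol of its barrier at M06-2X/def2-TZVP plus the class's median: of the steps counted, eight of ten or more bear that out. With nothing added this step's barriers at M06-2X/def2-TZVP and at ωB97M-V/def2-TZVP lie 0.9 kcal/mol apart; the class's median added gives a sum of 72.8 kcal/mol, 0.3 kcal/mol away: within the allowance. This step is itself among the 223 steps counted.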